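`[CH2:3]=[O+:8][O-:4].Brc1ccc([CH:5]=[CH2:6])cc1>>Brc1ccc([CH:5]2[CH2:3][O:8][O:4][CH2:6]2)cc1`

`[CH2:3]=[O+:8][O-:4].CC(C)(C)[CH:5]=[CH2:6]>>CC(C)(C)[CH:5]1[CH2:3][O:8][O:4][CH2:6]1`

The pair shown is made of two reactions of a single class: from left to right as drawn, a 1,3-dipolar cycloaddition of a carbonyl oxide to an alkene each time.

Both members use the same partner on the left-hand side: the carbonyl oxide, with its methylene carbon C3, its central oxygen O8 carrying the positive charge and its end oxygen O4 carrying the negative charge. Beside it stands an alkene whose double bond joins C5 and C6, and C6 is a methylene end in both. On the right-hand side each member has one molecule, a saturated five-membered ring of three carbons and two oxygens, running C3, O8, O4, C6, C5 and back to C3. Two bonds form: C3-C5 and O4-C6. Nothing is cut in two: C3-O8 drops to a single bond, C5-C6 drops to a single bond, and the formal charges on O8 and O4 are gone. The one group changed is the one on C5. In the 4-bromophenyl member, C5 carries a benzene ring with a bromine opposite the ring carbon bonded to C5. In the tert-butyl member, C5 carries a carbon with three methyl groups. On both sides of each reaction this group sits directly on C5, an atom whose bonds change; on the right-hand side C5 is the ring carbon joined to C3 and C6.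

Neither the kind of energy nor the medium changes: each number is an electronic reaction energy in the gas phase; lower means more negative or less positive, and a lower member is named only where the two differ by more than 1.0 kcal/mol; the four numbers rest on the structures optimised at B3LYP-D3(BJ)/def2-SVP; either member's reaction energy is a difference between the separate, relaxed molecules of the two sides: right-hand side less left-hand side.

At B3LYP-D3(BJ)/def2-SVP the reaction energy of the 4-bromophenyl member is -64.6 kcal/mol and that of the tert-butyl member -66.7 kcal/mol: the tert-butyl member is lower in reaction energy by 2.1 kcal/mol.

At B3LYP-D3(BJ)/def2-TZVP, -57.9 kcal/mol is computed as the reaction energy of the 4-bromophenyl member, -59.8 kcal/mol as that of the tert-butyl member; the difference comes to 1.9 kcal/mol, and the lower value belongs to the tert-butyl member.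

On paper, the tert-butyl member's reaction forwards and the 4-bromophenyl member's backwards add up to an exchange, whose energy is the tert-butyl member's reaction energy less the 4-bromophenyl member's.

Between B3LYP-D3(BJ)/def2-SVP and B3LYP-D3(BJ)/def2-TZVP the shifts in reaction energy are +6.7 kcal/mol for the 4-bromophenyl member, +6.9 kcal/mol for the tert-butyl member; with its sign, the difference is -2.1 kcal/mol before and -1.9 kcal/mol after the change, 0.2 kcal/mol apart.

Within the class (196 counted pairs from 175 reactions), the median sizes are 6.9 kcal/mol for the shift of a reaction energy and 0.4 kcal/mol for the change of a difference; in eight pairs out of ten the change stays at 0.9 kcal/mol or less; 136 pairs can be ranked at B3LYP-D3(BJ)/def2-SVP, and at B3LYP-D3(BJ)/def2-TZVP the ranking is unchanged in 126, reversed in none and lost, as too close, in 10; this pair was itself counted.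

For one more pair from the class, the difference at B3LYP-D3(BJ)/def2-SVP serves as the estimate at B3LYP-D3(BJ)/def2-TZVP, to within 0.9 kcal/mol eight times out of ten; of the 136 ranked pairs the ranking survives in 126; one reaction energy alone shifts by 6.9 kcal/mol in the median, at least double the 0.4 kcal/mol of a difference; agreement between the two settings is counted; the accuracy of either level is a separate matter.

Held against that rule, this pair's difference changes by 0.2 kcal/mol, within the rule's 0.9 kcal/mol; and the tert-butyl member keeps the lower reaction energy from B3LYP-D3(BJ)/def2-SVP to B3LYP-D3(BJ)/def2-TZVP.

How often such an estimate holds was counted on some computed cases of the class; for further cases it may hold less often.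

B3LYP-D3(BJ)/def2-TZVP puts the reaction energies too high: on the same geometries ωB97M-V/def2-TZVP gives -68.9 kcal/mol for the 4-bromophenyl member and -70.0 kcal/mol for the tert-butyl member.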